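Let me start with what you can read off the drawing. In `C[C:3](C)=[N+:6]=[N-:8]`, two methyl groups sit on C3, the neighbour of C3 is N6, and N8 stands at the end of the chain. N6 bears a formal plus charge and N8 a formal minus charge. In `FC(F)(F)[C:5]#[N:4]`, a trifluoromethyl group sits on C5, and C5 is joined to N4 by a triple bond. Put the two side by side and you have the whole step: `C[C:3](C)=[N+:6]=[N-:8].FC(F)(F)[C:5]#[N:4]>>C[C:3]1(C)[N:6]=[N:8][N:4]=[C:5]1C(F)(F)F`.

The step drawn here, read from left to right, is a 1,3-dipolar cycloaddition of a diazo compound to a nitrile.

Now count with me what the drawing demands. Two bonds form, C3-C5 and N8-N4. The product `C[C:3]1(C)[N:6]=[N:8][N:4]=[C:5]1C(F)(F)F` is a ring of five atoms. Look at that ring and you find the carbon with the two methyl groups bonded straight to the carbon with the trifluoromethyl group. C3-N6 drops to a single bond. C5-N4, a triple bond on the left, is drawn as a double bond on the right. The formal charges on N6 and N8 are gone.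

Where on the way does the transition state lie? The transition state lies at 44% of the stretch of the path in which the bonds change. You can now place C3, N6, N8, N4 and C5 in the ring of five atoms that the reacting atoms form there. One word on the numbers for the bonds: the bond orders are of Wiberg's kind, in the IAO basis. How far have the bond changes come at that point? Judged by how far the bond changes have come at the transition state, 31% on average (under 40% early, over 60% late), the transition state is early; the per cent of the stretch says where it lies on the way, which is another measure. The path runs in one stage.

For the heights you need the convention: energies are given in electronic energy at B3LYP-D3(BJ)/def2-SVP in the gas phase, unless something else is named, and a barrier is counted from the complex of the two partners. How high is the climb, then? In the calculation the climb comes out as a barrier of 9.6 kcal/mol in electronic energy above the complex of the two partners at B3LYP-D3(BJ)/def2-SVP in the gas phase. Beside it stands a barrier of 11.4 kcal/mol in electronic energy above the complex of the two partners at ωB97M-V/def2-TZVP//B3LYP-D3(BJ)/def2-SVP in the gas phase.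

Now walk along the path and keep your eye on C3-C5 and N8-N4: at 49% of the stretch of the path in which the bonds change the electronic energy at B3LYP-D3(BJ)/def2-SVP in the gas phase is 9.3 kcal/mol above the complex of the two partners, with C3-C5 at 2.01 Å (bond order 0.46), N8-N4 at 2.31 Å (0.28). Walk on and stay with the same two bonds: at 98% of that stretch the energy is -13.8 kcal/mol, with C3-C5 at 1.53 Å (bond order 0.94), N8-N4 at 1.60 Å (0.89). At 98% of that stretch the path is not yet at its end: the energy there lies 3.2 kcal/mol above the minimum at the product end of the path. The calculation gives a -17.0 kcal/mol reaction energy in electronic energy between the minima at the two ends of the path at B3LYP-D3(BJ)/def2-SVP in the gas phase.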